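Question: which bonds must be made and broken in `CC(C)[C:5]#[N+:3][O-:2].C[C:9]#[CH:8]>>CC(C)[c:5]1[n:3][o:2][cH:8][c:9]1C`, and what sits at each reacting atom?

The step drawn here, read from left to right, is a 1,3-dipolar cycloaddition of a nitrile oxide to an alkyne.

C5-C9 and O2-C8 are the two new bonds on the product side, and no bond between labelled atoms is gone. On the left stands the nitrile oxide `CC(C)[C:5]#[N+:3][O-:2]`, in which C5 is triple-bonded to N3, N3 carries the formal positive charge and O2, bonded to N3, carries the formal negative charge. C5 also bears an isopropyl group. The other reactant is propyne, `[CH:8]#[C:9]C`, with a triple bond C9-C8; C9 bears a methyl group and C8 a hydrogen. On the right stands one neutral molecule, the isoxazole `C[c:9]1[cH:8][o:2][n:3][c:5]1C(C)C`, with a ring of five atoms in the sequence O2, N3, C5, C9, C8. C5-N3 and C9-C8, each triple on the left, are ring bonds there.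

One set of geometries, optimised at B3LYP-D3(BJ)/def2-SVP, serves both levels; a reaction energy is the difference between the separate, relaxed molecules of the two sides; the comparison is of electronic energies in the gas phase. From M06-2X/def2-TZVP to ωB97M-V/def2-TZVP this step's reaction energy goes from -76.5 kcal/mol to -81.2 kcal/mol; the shift is -4.7 kcal/mol. Among the 231 steps counted for this class, the median shift is -4.8 kcal/mol, with eight of ten between -5.4 kcal/mol and -3.9 kcal/mol; among those counted, this step lies inside that span. With a further step of this class in hand, the reaction energy at ωB97M-V/def2-TZVP is estimated as the one at M06-2X/def2-TZVP less 4.8 kcal/mol, allowing 0.9 kcal/mol, that span's farthest reach from its median; that margin is on the change of level alone. On this step: -76.5 kcal/mol less 4.8 kcal/mol gives -81.3 kcal/mol; the calculation at ωB97M-V/def2-TZVP has -81.2 kcal/mol, a gap of 0.1 kcal/mol, inside the margin.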